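How does the ring close in `CC/[C:2](C(=[OH+])[CH:3]=[CH2:6])=[CH:1]\C(F)(F)F>>CC[C:2]1=C(O)[CH+:3][CH2:6][C@H:1]1C(F)(F)F`, and how high is the barrier on the way there?

Start with the bonds. C6-C1 forms: the methylene end of the vinyl group joins C1, the carbon that carries the trifluoromethyl group. Nothing breaks outright. C6-C3 drops to a single bond, and C2-C1 drops to a single bond in the same step, as does the C=O, while the bond from C2 to the oxygen-bearing carbon rises to a double bond. As drawn, from left to right, this step is a Nazarov cyclisation.

Now look at what sits around those atoms. C2 bears the ethyl group. C2 and C3 both hang on the carbon that carries the oxygen. The positive charge is drawn on that oxygen on the left and on C3 on the right, where the oxygen belongs to a hydroxyl group. The drawn product has a five-membered ring.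

That leaves several questions, and we can take them one at a time, following the structures along the path. How far apart are the two joining carbons when the system crosses the top? In the calculation the transition state has C6-C1 at 2.20 Å at the transition state, and the path ends with C6-C1 at 1.54 Å at the product end of the path.

Next, the changing bonds themselves. Here, the charges are IAO charges and the bond orders are of Wiberg's kind, in the IAO basis, at B3LYP-D3(BJ)/def2-SVP. The optimised structure shows a bond order of 0.38 for C6-C1 at the transition state, beside a bond order of 1.46 for C6-C3 and a bond order of 1.43 for C2-C1. How far along is the new bond? C6-C1 stands at 36% of its change in bond order, and the saddle point is early. Does anything happen in separate stages? Along the path the bonds change in one stage.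

Does either end of the new bond pick up charge as the two carbons meet? For one end, the calculation places a charge of -0.13 e on C6 at the reactant end of the path beside a charge of -0.15 e on C6 at the transition state. For the other end, the same comparison has a charge of -0.10 e on C1 at the reactant end of the path beside a charge of -0.11 e on C1 at the transition state.

Now the height of the climb. Note the convention: barriers are counted from the reactant at its lowest located minimum; unless something else is named they are given in electronic energy, in the gas phase, at ωB97X-D/def2-TZVP//B3LYP-D3(BJ)/def2-SVP. The step has to pass a barrier in electronic energy above the reactant at its lowest located minimum at ωB97X-D/def2-TZVP//B3LYP-D3(BJ)/def2-SVP in the gas phase that comes to 14.3 kcal/mol. What does a surrounding continuum do to that climb? Going from the gas phase to the SMD (solvation model based on density) continuum model of acetonitrile at B3LYP-D3(BJ)/def2-SVP, in electronic energy, lowers the barrier, counted from the reactant at its lowest located minimum, by 2.1 kcal/mol. And where does the step end? The two sides are separated by a reaction energy of -17.9 kcal/mol in electronic energy between the separate, relaxed molecules of the two sides at ωB97X-D/def2-TZVP//B3LYP-D3(BJ)/def2-SVP in the gas phase.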